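Start with the ketone, `CC(C)(C)O[C:8]1=[C:2](Cl)[C@H:1]2CC[C@@H:6]1[C:4]2=[O:9]`. A chlorine sits on C2 and a tert-butoxy group on C8, and those two carbons share the double bond of the ring. C2 is bonded to the bridgehead C1, and C8 to the other bridgehead, C6. The carbonyl carbon C4 bridges C1 and C6, and a two-carbon chain joins the same bridgeheads, which closes a six-membered ring with C2 and C8.

The step as drawn is `CC(C)(C)O[C:8]1=[C:2](Cl)[C@H:1]2CC[C@@H:6]1[C:4]2=[O:9]>>CC(C)(C)O[C:8]1=[CH:6]CC[CH:1]=[C:2]1Cl.[C-:4]#[O+:9]`. The step drawn here, read from left to right, is a cheletropic loss of carbon monoxide from a cyclic ketone to a diene.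

Two bonds break, C1-C4 and C6-C4, and the bridge leaves as carbon monoxide. C1-C2 rises to a double bond, C8-C6 rises to a double bond, C4-O9 rises to a triple bond, and C2-C8 drops to a single bond. The chlorine stays on C2 and the tert-butoxy group stays on C8.

For anyone planning around this ketone, two questions are open. How high is the saddle point on the way to the diene, and what energy separates the two sides of the reaction? And how far do those numbers differ from one level of theory to another?

The saddle point and the minima on both sides were optimised at B3LYP-D3(BJ)/def2-SVP. Every other level here is a single point on those geometries. Unless something else is named, an energy here is an electronic energy at B3LYP-D3(BJ)/def2-SVP in the gas phase and a barrier is counted from the reactant at its lowest located minimum. The climb from the ketone comes out as a barrier that comes to 34.6 kcal/mol in electronic energy above the reactant at its lowest located minimum at B3LYP-D3(BJ)/def2-SVP in the gas phase. For the step as a whole, the calculation has a reaction energy that comes to 10.9 kcal/mol in electronic energy between the separate, relaxed molecules of the two sides at B3LYP-D3(BJ)/def2-SVP in the gas phase.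

Now take the same structures to B3LYP-D3(BJ)/def2-TZVP. How high is the saddle point here? On those geometries the ketone faces a barrier that comes to 31.7 kcal/mol in electronic energy above the reactant at its lowest located minimum at B3LYP-D3(BJ)/def2-TZVP//B3LYP-D3(BJ)/def2-SVP in the gas phase. The two sides of the reaction stand apart by a reaction energy that comes to 5.8 kcal/mol in electronic energy between the separate, relaxed molecules of the two sides at B3LYP-D3(BJ)/def2-TZVP//B3LYP-D3(BJ)/def2-SVP in the gas phase. Set against B3LYP-D3(BJ)/def2-SVP, B3LYP-D3(BJ)/def2-TZVP//B3LYP-D3(BJ)/def2-SVP lowers the barrier, counted from the reactant at its lowest located minimum, by 2.9 kcal/mol; both barriers are in electronic energy in the gas phase.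

The next functional is M06-2X/6-311+G(d,p). Here the ketone faces a barrier that comes to 35.4 kcal/mol in electronic energy above the reactant at its lowest located minimum at M06-2X/6-311+G(d,p)//B3LYP-D3(BJ)/def2-SVP in the gas phase. The step as a whole carries a reaction energy that comes to 6.7 kcal/mol in electronic energy between the separate, relaxed molecules of the two sides at M06-2X/6-311+G(d,p)//B3LYP-D3(BJ)/def2-SVP in the gas phase. Set against B3LYP-D3(BJ)/def2-SVP, M06-2X/6-311+G(d,p)//B3LYP-D3(BJ)/def2-SVP moves the barrier, counted from the reactant at its lowest located minimum, by 0.8 kcal/mol: the two values count as about the same; both barriers are in electronic energy in the gas phase.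

The third functional comes with three basis sets, beginning with ωB97X-D/def2-SVP. The ketone now faces a barrier that comes to 42.5 kcal/mol in electronic energy above the reactant at its lowest located minimum at ωB97X-D/def2-SVP//B3LYP-D3(BJ)/def2-SVP in the gas phase. The step as a whole carries a reaction energy that comes to 14.8 kcal/mol in electronic energy between the separate, relaxed molecules of the two sides at ωB97X-D/def2-SVP//B3LYP-D3(BJ)/def2-SVP in the gas phase. Set against B3LYP-D3(BJ)/def2-SVP, ωB97X-D/def2-SVP//B3LYP-D3(BJ)/def2-SVP raises the barrier, counted from the reactant at its lowest located minimum, by 7.9 kcal/mol; both barriers are in electronic energy in the gas phase.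

What about ωB97X-D/6-311+G(d,p)? On the same geometries the ketone faces a barrier that comes to 40.2 kcal/mol in electronic energy above the reactant at its lowest located minimum at ωB97X-D/6-311+G(d,p)//B3LYP-D3(BJ)/def2-SVP in the gas phase. For the step as a whole this level has a reaction energy that comes to 11.5 kcal/mol in electronic energy between the separate, relaxed molecules of the two sides at ωB97X-D/6-311+G(d,p)//B3LYP-D3(BJ)/def2-SVP in the gas phase. Set against B3LYP-D3(BJ)/def2-SVP, ωB97X-D/6-311+G(d,p)//B3LYP-D3(BJ)/def2-SVP raises the barrier, counted from the reactant at its lowest located minimum, by 5.6 kcal/mol; both barriers are in electronic energy in the gas phase.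

That leaves ωB97X-D/def2-TZVP. The ketone here faces a barrier that comes to 40.0 kcal/mol in electronic energy above the reactant at its lowest located minimum at ωB97X-D/def2-TZVP//B3LYP-D3(BJ)/def2-SVP in the gas phase. Between the two sides stands a reaction energy that comes to 10.4 kcal/mol in electronic energy between the separate, relaxed molecules of the two sides at ωB97X-D/def2-TZVP//B3LYP-D3(BJ)/def2-SVP in the gas phase. Set against B3LYP-D3(BJ)/def2-SVP, ωB97X-D/def2-TZVP//B3LYP-D3(BJ)/def2-SVP raises the barrier, counted from the reactant at its lowest located minimum, by 5.4 kcal/mol; both barriers are in electronic energy in the gas phase.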